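`CC[c:7]1o[cH:6][cH:5][cH:9]1.C[N:2]=[O:8]>>CC[C@:7]12O[C@H:6]([CH:5]=[CH:9]1)[O:8][N:2]2C`

`CS[c:7]1o[cH:6][cH:5][cH:9]1.C[N:2]=[O:8]>>CS[C@@:7]12O[C@@H:6]([CH:5]=[CH:9]1)[O:8][N:2]2C`

Each of the two reactions drawn here, read from left to right, is a hetero-Diels-Alder reaction of a diene with a heterodienophile.

The ethyl member and the methylthio member differ at one place: the group on C7 of the furan ring is ethyl in one and methylthio in the other, attached through its sulfur atom. Everything else in the two drawings is shared. Each diene is a furan in which C7 and C6 flank the ring oxygen; C6 carries hydrogen, and C5 and C9 complete the ring. The partner in both reactions is nitrosomethane, with its methyl group on N2 and a double bond between N2 and O8. Two bonds form: C7-N2 and C6-O8. No bond breaks as drawn. C7-C9 and C5-C6 each drop to a single bond, C9-C5 rises to a double bond, and N2-O8 drops to a single bond. The varied group sits directly on a reacting atom: C7 gains the bond to N2 and becomes a saturated bridgehead that retains the ethyl or methylthio group. Each product is a bicyclic adduct, in which the ring oxygen bridges C7 and C6 and a six-membered ring runs through C7, C9, C5, C6, O8 and N2.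

A gap is called only where it is larger than 1.0 kcal/mol; for either member a barrier is the height above the separated molecules; the level B3LYP-D3(BJ)/def2-SVP and the gas phase apply to every barrier here; each structure is optimised at B3LYP-D3(BJ)/def2-SVP, and the harmonic frequencies are computed on it at the same level; for the free energies every molecule counts as an ideal gas at 1 atm and 298.15 K; from two separated molecules a barrier in free energy also counts the free motion that is lost when the two move as one at the saddle point, which the electronic energy leaves out. Each member's transition state is the exo one; the endo paths are not compared here.

The ethyl member's barrier stands at 16.6 kcal/mol and the methylthio member's at 18.3 kcal/mol in electronic energy; the gap is 1.7 kcal/mol, and the lower barrier is the ethyl member's.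

The ethyl member comes to a barrier of 31.6 kcal/mol in free energy, the methylthio member to one of 33.7 kcal/mol: the two lie 2.1 kcal/mol apart, and the ethyl member has the lower barrier.

Going from electronic energy to free energy, the barrier of the ethyl member moves by +15.0 kcal/mol, that of the methylthio member by +15.4 kcal/mol; taken as the methylthio member's barrier less the ethyl member's, the gap is +1.7 kcal/mol in electronic energy and +2.1 kcal/mol in free energy, a move of 0.4 kcal/mol.

For the 509 pairs counted in this class, which 516 reactions make up, the sizes of the moves have these medians: 15.2 kcal/mol for a barrier, 0.4 kcal/mol for a gap; for eight of ten gaps the move is 0.7 kcal/mol or less; where the gap is called in electronic energy, in 357 pairs, the order holds in free energy in 325, turns in none and is too close to call in 32; this pair is among those counted.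

When a further pair of the class is taken up, the gap in electronic energy stands for the gap in free energy, give or take 0.7 kcal/mol in eight cases of ten; the barriers themselves move at least twice as far: 15.2 kcal/mol in the median against 0.4 kcal/mol; the 0.7 kcal/mol comes from the spread of the gaps' moves and says nothing of the error of the harmonic treatment.

With 0.4 kcal/mol, the move of this pair's gap lies within the allowance of 0.7 kcal/mol; the order of the two holds, with the ethyl member the lower in electronic energy as in free energy.

How often such an estimate holds was counted on some computed cases of the class; for further cases it may hold less often.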